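How high is the barrier for `C[C:5](=[CH2:9])[C:7](F)=[CH2:3].COCC[CH:4]=[O:1]>>COCC[C@H:4]1[CH2:3][C:7](F)=[C:5](C)[CH2:9][O:1]1`, and how far have the new bonds come at the transition state?

On first seeing these structures, the forecaster thought that the aldehyde would be a poor dienophile. Before following that thought, let us read what is drawn. As drawn, from left to right, this step is a hetero-Diels-Alder reaction of a diene with a heterodienophile. Partner A is `[CH2:9]=[C:5](C)[C:7](=[CH2:3])F`, which bears C3, C5, C7 and C9, and partner B is `COCC[CH:4]=[O:1]`, which bears O1 and C4. Partner A carries a methyl group on C5 and a fluorine on C7, and its two methylene ends are C3 and C9. Partner B carries a methoxyethyl chain on C4, the carbon of its carbonyl group. In the product, C3-C4 and C9-O1 are new bonds, and the ring of six atoms runs O1, C4, C3, C7, C5, C9. C4-O1 drops to a single bond, C3-C7 and C5-C9 drop to single bonds, and C7-C5 rises to a double bond.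

Now back to the forecaster and its reasoning. The forecaster reasoned that the carbonyl pi bond was strong and polarized. It thought that nothing on the aldehyde would lower the empty orbital much, with no acid present to help. The forecaster judged the diene mildly activated, and it reasoned that the methyl group and the fluorine lone pairs would push density toward the ends. It thought that inductive withdrawal by fluorine would temper that push. It expected the loss of translational and rotational freedom on bringing two molecules together to add a further cost to the free energy barrier. From these points the forecaster inferred a value for that barrier.

The bonds came next in its reasoning. The forecaster reasoned that the polarization of the carbonyl would make them form unevenly. It expected the diene end C3 to attack the electrophilic carbon C4, so that C3-C4 would be short at the transition state. The forecaster thought that O1 would reach C9 with delay, and it expected C9-O1 to stay long. Weighing the two bonds against each other, the forecaster concluded that the transition state would be central.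

Now to the calculation, one item at a time, beginning with the geometry. It follows the endo path, on which the reacting atoms form a ring of six atoms. The saddle point has a single imaginary frequency of 555i cm-1, and of the stretching of the two forming bonds in the imaginary mode, C3-C4 makes up 68%. On the carbon side, the optimised structure has C3-C4 measuring 2.01 Å at the transition state, and the forecast of 2.05 Å for C3-C4 was 0.04 Å too long, which counts as a hit. The oxygen side shows C9-O1 measuring 2.07 Å, and the forecast of 2.45 Å for C9-O1 was 0.38 Å too long.

Distances are one view of the bonding, and bond orders are another. For those, the bond orders are of Wiberg's kind, in the IAO basis and the charges are IAO charges, at B3LYP-D3(BJ)/def2-SVP. The bond order of C3-C4 at the transition state, 0.49, is larger than that of C9-O1, 0.34. Within the diene, the computed structure has a bond order of 1.33 for C7-C5 at the transition state, a bond order of 1.36 for C3-C7 and a bond order of 1.48 for C5-C9. The carbonyl group stands at a bond order of 1.42 for C4-O1. Counted as progress, C3-C4 stands at 50% of its change in bond order, and C9-O1 stands at 34% of its change in bond order. On average the two forming bonds stand at 42% of their change in bond order. The blind forecast that the transition state would be central holds: the saddle point is central. The same structure has a synchronicity of 0.81 at the transition state, and the path runs in one stage.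

Let us turn next to the electrons passing between the molecules. Partner A has given up 0.21 e of charge at the transition state, and partner B has taken up 0.21 e of charge at the transition state. For the frontier orbitals, the gap from the HOMO of partner A to the LUMO of partner B at B3LYP-D3(BJ)/def2-SVP, 5.6 eV, is smaller than the gap from the HOMO of partner B to the LUMO of partner A at B3LYP-D3(BJ)/def2-SVP, 6.1 eV.

That leaves the energies, and here unless something else is named, an energy here is a free energy (low modes after Grimme, 1 atm) at ωB97M-V/def2-TZVP on geometries from B3LYP-D3(BJ)/def2-SVP in the gas phase and a barrier is counted from the separated molecules. The step as a whole comes with a -8.2 kcal/mol reaction energy at ωB97M-V/def2-TZVP//B3LYP-D3(BJ)/def2-SVP in the gas phase, in free energy (low modes after Grimme, 1 atm), between the separate, relaxed molecules of the two sides. The saddle point can be taken apart into its electronic terms: the 25.5 kcal/mol of electronic energy to distort partner A, the 17.0 kcal/mol of electronic energy to distort partner B and the electronic interaction energy of -21.4 kcal/mol between them add up to the barrier of 21.1 kcal/mol in electronic energy above the separated molecules at B3LYP-D3(BJ)/def2-SVP in the gas phase. The height that your question asks for comes out as a 42.1 kcal/mol barrier at ωB97M-V/def2-TZVP//B3LYP-D3(BJ)/def2-SVP in the gas phase, in free energy (low modes after Grimme, 1 atm), above the separated molecules. The blind forecast of 37.0 kcal/mol for the barrier in free energy (low modes after Grimme, 1 atm) above the separated molecules at ωB97M-V/def2-TZVP//B3LYP-D3(BJ)/def2-SVP in the gas phase was 5.1 kcal/mol too low.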